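`C([CH:4]=[O:7])[C:3](=[O:1])[CH3:8]`

A: Begin with the ring in which the bonds change. At the saddle point the reacting atoms form a ring of six: O1, C3, C8, H8, O7 and C4.

B: Show me the whole step with its labels.

A: `C([CH:4]=[O:7])[C:3](=[O:1])[CH3:8]>>C1[C@H:4]([OH:7])[O:1][C:3]1=[CH2:8]`. The reactant `[CH3:8][C:3](=[O:1])C[CH:4]=[O:7]` carries a ketone and an aldehyde, joined through one methylene group. C8 is the methyl carbon next to the ketone carbon C3, and H8 is one of its hydrogens.

B: Which bonds are made?

A: Two. O7-H8 forms, which turns the aldehyde oxygen into a hydroxyl group. O1-C4 forms, which ties the ketone oxygen to the aldehyde carbon.

B: And what pays for them?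

A: C8-H8 breaks. C8-C3 rises to a double bond. C3-O1 drops to a single bond, and C4-O7 drops to a single bond.

B: The product `[CH2:8]=[C:3]1C[C@H:4]([OH:7])[O:1]1` then holds a ring of four atoms, made of O1, C3, the methylene carbon and C4, with a methylene end outside it on C3.

A: Yes, and C4 bears the new hydroxyl group.

B: Now the energies. Where do the geometries come from, and how are the heights counted?

A: The convention is this: barriers are counted from the minimum at the reactant end of the path; unless something else is named they are given in electronic energy, in the gas phase, at B3LYP-D3(BJ)/def2-SVP. The saddle point and the minima on both sides were optimised there; each other level is a single point on those structures.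

B: How high is the barrier at the geometry's own level?

A: The calculation gives a barrier of 62.0 kcal/mol in electronic energy above the minimum at the reactant end of the path at B3LYP-D3(BJ)/def2-SVP in the gas phase.

B: What is open, then? How much does this number move when the dispersion term is left out, and how much with another functional and another basis set?

A: Take the levels one functional after another. For the first the calculation gives a barrier of 62.9 kcal/mol in electronic energy above the minimum at the reactant end of the path at B3LYP/def2-SVP//B3LYP-D3(BJ)/def2-SVP in the gas phase.

B: Next functional?

A: There it gives a barrier of 62.7 kcal/mol in electronic energy above the minimum at the reactant end of the path at M06-2X/def2-TZVP//B3LYP-D3(BJ)/def2-SVP in the gas phase.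

B: And the third?

A: That one gives a barrier of 62.1 kcal/mol in electronic energy above the minimum at the reactant end of the path at ωB97M-V/def2-TZVP//B3LYP-D3(BJ)/def2-SVP in the gas phase.

B: What about the energy of the product side?

A: At the geometry's own level the calculation gives a reaction energy of 25.3 kcal/mol in electronic energy between the minima at the two ends of the path at B3LYP-D3(BJ)/def2-SVP in the gas phase. Then comes a reaction energy of 24.7 kcal/mol in electronic energy between the minima at the two ends of the path at B3LYP/def2-SVP//B3LYP-D3(BJ)/def2-SVP in the gas phase.

B: And the two others?

A: One gives a reaction energy of 19.9 kcal/mol in electronic energy between the minima at the two ends of the path at M06-2X/def2-TZVP//B3LYP-D3(BJ)/def2-SVP in the gas phase. The other gives a reaction energy of 21.4 kcal/mol in electronic energy between the minima at the two ends of the path at ωB97M-V/def2-TZVP//B3LYP-D3(BJ)/def2-SVP in the gas phase.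

B: Back to the barrier. State the shifts against the geometry's own level, in the same order.

A: Going from B3LYP-D3(BJ)/def2-SVP to B3LYP/def2-SVP//B3LYP-D3(BJ)/def2-SVP, in electronic energy in the gas phase, moves the barrier, counted from the minimum at the reactant end of the path, by 0.9 kcal/mol, which counts as about the same.

B: Go on.

A: Going from B3LYP-D3(BJ)/def2-SVP to M06-2X/def2-TZVP//B3LYP-D3(BJ)/def2-SVP, in electronic energy in the gas phase, moves the barrier, counted from the minimum at the reactant end of the path, by 0.7 kcal/mol, which counts as about the same.

B: And the remaining level?

A: Going from B3LYP-D3(BJ)/def2-SVP to ωB97M-V/def2-TZVP//B3LYP-D3(BJ)/def2-SVP, in electronic energy in the gas phase, moves the barrier, counted from the minimum at the reactant end of the path, by 0.1 kcal/mol, which counts as about the same.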